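Let us put the reactant on the board, `C1CC1[C@@H:5]([C:6]#[CH:8])[O:7][CH:3]=[CH2:2]`, and read what sits where. C5 is the busy carbon: it carries a cyclopropyl ring, the alkyne carbon C6 and the ether oxygen O7. C6 is triply bonded to C8, which ends the chain with a hydrogen. On the other side of O7 we have a vinyl group, C3 bonded to the oxygen and C2 as the free methylene end.

Now the product, `C1CC1[CH:5]=[C:6]=[CH:8][CH2:2][CH:3]=[O:7]`. The cyclopropyl ring is still there, untouched, still on C5. What has changed is the chain. C2-C8 forms, and O7-C5 breaks. Around these two events the multiple bonds move over. C3-O7 rises to a double bond, giving the aldehyde. C5-C6 rises to a double bond, while C6-C8 drops to a double bond, and these two make up the allene. C2-C3 drops to a single bond. If we walk around the reacting atoms, C2, C3, O7, C5, C6, C8, and back to C2, the transition state is a ring of six atoms.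

So what do we want to know? Where on the path does the transition state lie? Do the bonds change in one go or in separate stages? How high is the barrier?

Two conventions, so that we all speak the same language: by bond order is meant the Wiberg bond order in the IAO basis. And for the energies, barriers are counted from the minimum at the reactant end of the path; unless something else is named they are given in electronic energy, in the gas phase, at B3LYP-D3(BJ)/def2-SVP.

We start near the reactant end and look at the two ends that have to meet, C2 and C8, and at the ether bond on C5. In the calculation, at 4% of the stretch of the path in which the bonds change the electronic energy at B3LYP-D3(BJ)/def2-SVP in the gas phase is 13.9 kcal/mol above the minimum at the reactant end of the path, with C2-C8 at 2.71 Å (bond order 0.04), O7-C5 at 1.48 Å (0.85).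

Next we ask where the top is. According to the computed path, the transition state comes at 40% of the stretch of the path in which the bonds change, and judged by how far the bond changes have come, the transition state is early. The climb itself comes out as a 24.6 kcal/mol barrier in electronic energy above the minimum at the reactant end of the path at B3LYP-D3(BJ)/def2-SVP in the gas phase. On the same geometries, a second functional yields a 30.0 kcal/mol barrier in electronic energy above the minimum at the reactant end of the path at ωB97M-V/def2-TZVP//B3LYP-D3(BJ)/def2-SVP in the gas phase.

Now the question of stages. Along the path the bonds change in one stage. For each of the two bonds we can mark where its change is halfway through: O7-C5 is half changed at 41% of the stretch of the path in which the bonds change, and C2-C8 is half changed at 55% of that stretch.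

One more stop on the product side of the top, where we look again at the gap between C2 and C8 and at what remains between O7 and C5: at 49% of the stretch of the path in which the bonds change the electronic energy at B3LYP-D3(BJ)/def2-SVP in the gas phase is 23.0 kcal/mol above the minimum at the reactant end of the path, with C2-C8 at 2.19 Å (bond order 0.41), O7-C5 at 1.94 Å (0.35).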